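Read as drawn, the reactant `C[Si:2](C)(C)[C@@H:6]1[CH:3]=[CH:5][CH:1]=[C:4]1F` carries a trimethylsilyl group on the ring carbon C6, which also bears one hydrogen, and a fluorine atom on the neighbouring ring carbon C4. The product `C[Si:2](C)(C)[C@:4]1(F)[CH:6]=[CH:3][CH:5]=[CH:1]1` carries the trimethylsilyl group and the fluorine atom on one and the same ring carbon, C4, and C6 bears one hydrogen and nothing else beyond its ring bonds. Each molecule has a ring of five carbon atoms with two carbon-carbon double bonds in it. C1, C3 and C5 bear one hydrogen each in both structures and no other group.

As drawn, from left to right, this step is a [1,5]-sigmatropic shift of a silyl group around a cyclopentadiene ring.

Two bonds to silicon are at stake. Si2-C4 forms and Si2-C6 breaks, in the same step, and C4 and C6 are directly bonded to each other in both structures. Si2 keeps its three methyl groups on both sides of the arrow, so the trimethylsilyl group arrives on C4 intact. The silicon leaves a carbon that bears hydrogen and arrives at the neighbouring carbon that bears fluorine.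

No bond of the ring forms or breaks. What changes there is the placing of its double bonds. In the reactant they lie between C3 and C5 and between C1 and C4; in the product they lie between C3 and C6 and between C1 and C5. Read bond by bond, C6-C3 rises to a double bond and C1-C5 rises to a double bond, while C4-C1 drops to a single bond and C5-C3 drops to a single bond.

The two carbons at the ends of the shift change their bonding in opposite senses. C6 starts with four single bonds, to Si2, hydrogen, C3 and C4, and ends as a ring carbon in a double bond to C3, with a hydrogen and a single bond to C4. C4 starts in a double bond to C1, with fluorine and a single bond to C6, and ends with four single bonds, to Si2, fluorine, C1 and C6. The fluorine atom stays on C4 in both structures: the carbon-fluorine bond is absent from the bonds that change, and so are the bonds of silicon to its methyl groups.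

A bond's progress is the share made of its change in Wiberg bond order from end to end of the path; the energies, electronic, in the gas phase, at B3LYP-D3(BJ)/def2-SVP, count from the minimum at the reactant end of the path. 20.2 kcal/mol up to the saddle point, +8.9 kcal/mol from end to end of the path. The saddle point in numbers: Si2-C4 2.22 Å (bond order 0.37) and Si2-C6 2.26 Å (bond order 0.35).

53%: so far, on the mean, the two forming and breaking bonds have come at the saddle point; over 152 steps of the class, computed alike, the median is 51%, and the middle eight tenths run from 49% to 54%: this step lies at the upper edge of that span. Up to a reaction energy of +1.4 kcal/mol, their median, these steps make up the half with the lower reaction energies, with saddle points at a median of 50%; the other half at 52%: in this class the bonds have come less far at the saddle points of the steps with the lower reaction energies; this step is of the half with the higher reaction energies. The 87 classes computed alike, cut in three by their median reaction energies: in the most downhill third (-107.9 kcal/mol to -31.5 kcal/mol) the classes' saddle points lie at a median of 27%, in the middle third at 39%, in the third at the uphill end (-9.5 kcal/mol to +39.7 kcal/mol) at 51%; this step's class, at +1.4 kcal/mol, is of the last third; for related steps textbooks know this direction, the more downhill the earlier the saddle point, as the Hammond postulate.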